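`FC(F)(F)c1ccc[nH:1][c:5]1=[O:4].[OH2:3]`

Student: How does one water molecule carry a proton from N1 over to O4, and how high is the barrier on the way?

Tutor: Let us begin with the drawing: `FC(F)(F)c1ccc[nH:1][c:5]1=[O:4].[OH2:3]>>FC(F)(F)c1ccc[n:1][c:5]1[OH:4].[OH2:3]`. Read the left side atom by atom. N1 sits in a six-membered ring and carries H1. Its ring neighbour C5 carries O4 as a double-bonded oxygen, so N1 and O4 are both attached to C5. The other ring neighbour of C5 bears the trifluoromethyl group, and that group stands next to the carbon that holds O4. The second partner is a water molecule, with O3 carrying H3 and a second hydrogen that stays in place. Now read the right side. N1 carries no hydrogen, O4 carries the former H3, and O3 holds the former H1 in the place of H3, so the water that comes out is again a water, with a different hydrogen on it. Four bonds to hydrogen are involved: H1-O3 and O4-H3 form, H1-N1 and O3-H3 break. C5-O4, drawn double on the left and single on the right, drops to a single bond. As drawn, from left to right, this step is a tautomerisation by a 1,3-proton shift over one relay molecule.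

The drawing itself leaves three matters open: the height of the barrier, the place of the transition state, and the way the bonds share out the change. For those we turn to the calculation. Barriers are counted from the complex of the two partners; unless something else is named they are given in electronic energy, in a conductor-like polarizable continuum model of water, at B3LYP-D3(BJ)/ma-def2-SVP (with p functions on hydrogen); the geometries were optimised in that medium too. By bond order is meant the Wiberg bond order in the IAO basis.

Follow H1 and H3 from the reactant end: 4% of the way along the stretch of the path in which the bonds change the electronic energy at B3LYP-D3(BJ)/ma-def2-SVP (with p functions on hydrogen) in a conductor-like polarizable continuum model of water lies 1.5 kcal/mol above the complex of the two partners; H1-O3 measures 1.75 Å (bond order 0.10), O4-H3 measures 1.69 Å (0.13), H1-N1 measures 1.04 Å (0.77), O3-H3 measures 0.99 Å (0.74).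

Where does the transition state lie on that stretch? The transition state lies at 54% of the stretch of the path in which the bonds change. The saddle point carries a 16.2 kcal/mol barrier in electronic energy above the complex of the two partners at B3LYP-D3(BJ)/ma-def2-SVP (with p functions on hydrogen) in a conductor-like polarizable continuum model of water. Beside it stands a 17.1 kcal/mol barrier in electronic energy above the complex of the two partners at ωB97M-V/def2-TZVP//B3LYP-D3(BJ)/ma-def2-SVP (with p functions on hydrogen) in a conductor-like polarizable continuum model of water.

How far have the bond changes come at the transition state? Judged by how far the bond changes have come at the transition state, 52% on average (under 40% early, over 60% late), the transition state is central; the per cent of the stretch says where it lies on the way, which is another measure. Which has come further there, H1-N1 or O4-H3? At the transition state, H1-N1 is further along than O4-H3. And do O4-H3 and O3-H3, the two bonds at H3, change together or one after the other? Along the path O4-H3 and O3-H3 change together. The path runs in one stage.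

Look once more at H1 and H3: 94% of the way along the stretch of the path in which the bonds change the electronic energy at B3LYP-D3(BJ)/ma-def2-SVP (with p functions on hydrogen) in a conductor-like polarizable continuum model of water lies 7.4 kcal/mol above the complex of the two partners; H1-O3 measures 1.00 Å (bond order 0.71), O4-H3 measures 1.01 Å (0.68), H1-N1 measures 1.71 Å (0.16), O3-H3 measures 1.61 Å (0.17). For the step as a whole, the calculation finds a reaction energy in electronic energy between the minima at the two ends of the path at B3LYP-D3(BJ)/ma-def2-SVP (with p functions on hydrogen) in a conductor-like polarizable continuum model of water that comes to 6.2 kcal/mol.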